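For the reaction `[O:3]=[CH2:7].C=[C:4](ON)[O:9]C>>C=[C:4](ON)[O:3][CH2:7][O:9]C`, how high is the barrier, and what kind of transition state does the step have? Give the answer in the following convention. Bond orders (Wiberg, IAO basis) and IAO charges are ours, at B3LYP-D3(BJ)/def2-SVP on the geometries of the RGD1 data set. The saddle point and the energies are that set's own: electronic energies at B3LYP-D3/TZVP in the gas phase, each side as the set optimised it, each molecule on its own. The set assigned the saddle point to this reaction with a trained classifier, and it reports no path followed from it at a DFT level.

Read the structures side by side. In the reactants, O3 and C7 make up the carbonyl group of `[CH2:7]=[O:3]`, and C4 of `C=[C:4]([O:9]C)ON` carries the methoxy oxygen O9. In the product `C=[C:4](ON)[O:3][CH2:7][O:9]C`, C4 is bonded to O3, and C7 stands between O3 and O9. So two bonds form, C7-O9 and C4-O3, and one breaks, C4-O9. The carbonyl bond C7-O3 drops to a single bond. The reacting atoms C4, O3, C7 and O9 close a ring of four atoms at the transition state.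

How are the three distances in that ring? The optimised saddle point has 1.52 Å for C7-O9 and 2.01 Å for C4-O3 and 1.80 Å for C4-O9 at the transition state. How far has each of the two new bonds come? On the bond orders: C7-O9 has made 76% of its change in bond order, and C4-O3 has made 32% of its change in bond order. What of the bond that breaks? Here C4-O9 has made 57% of its change in bond order. Where does that place the saddle point as a whole? On average the three forming and breaking bonds stand at 55% of their change in bond order, and the transition state is central.

How high is the climb? The calculation gives a barrier of 48.7 kcal/mol above the separate reactants. What is the energy of reaction? The computed value is a -16.3 kcal/mol reaction energy. For the way back there is a reverse barrier of 65.1 kcal/mol above the product.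

In short: a barrier of 48.7 kcal/mol above the separate reactants at B3LYP-D3/TZVP; a central transition state.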